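The question is which bonds the step `CC(C)[N:1]=[N+:6]=[N-:4].C[C:2]([N+](=O)[O-])=[CH2:7]>>CC(C)[N:1]1[N:6]=[N:4][C@@:2](C)([N+](=O)[O-])[CH2:7]1` changes between its labelled atoms, and how its barrier is to be read. In the azide `CC(C)[N:1]=[N+:6]=[N-:4]` an isopropyl group sits on N1, the nitrogen at one end of the chain N1, N6, N4; N6 carries a formal positive charge and N4, at the other end, a formal negative charge. In the alkene `C[C:2]([N+](=O)[O-])=[CH2:7]` a methyl group and a nitro group sit on C2, and C7, at the other end of the double bond, is a methylene end carrying two hydrogens. The step drawn here, read from left to right, is a 1,3-dipolar cycloaddition of an azide to an alkene. The new bond N1-C7 forms between the nitrogen bearing the isopropyl group and the methylene carbon. The new bond N4-C2 forms between the terminal nitrogen and the carbon bearing the methyl and nitro groups. N1-N6 drops to a single bond, and C7-C2 drops to a single bond. In the product `CC(C)[N:1]1[N:6]=[N:4][C@@:2](C)([N+](=O)[O-])[CH2:7]1` the atoms N1, N6, N4, C2 and C7 make up a ring, and the formal charges of N6 and N4 are gone. C2 now holds four different groups and is drawn with one configuration.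

The geometries are those optimised in the gas phase, and a solvent model enters by single-point energies on them; the barriers told here are electronic energies, all at B3LYP-D3(BJ)/def2-SVP; the zero of every barrier is the separated molecules. In a conductor-like polarizable continuum model of acetonitrile this step's barrier is 9.7 kcal/mol; in the SMD (solvation model based on density) continuum model of acetonitrile it is 8.5 kcal/mol; that makes a shift of -1.2 kcal/mol. Looking at all 647 counted steps of this class, this change of model moves the barrier by -1.4 kcal/mol in the median; -1.7 kcal/mol to -1.0 kcal/mol covers eight of ten steps; this step belongs to those counted and lies within that span. With a further step of the class in view, the class's rule gives that step's barrier in the SMD model of acetonitrile as the one in the conductor-like model of acetonitrile less 1.4 kcal/mol, plus or minus 0.4 kcal/mol, the span's greatest distance from the median; no error of a continuum model is in that margin, only the spread of the shift. For the step at hand, 9.7 kcal/mol less 1.4 kcal/mol gives 8.3 kcal/mol; the barrier computed in the SMD model of acetonitrile is 8.5 kcal/mol, a distance of 0.2 kcal/mol, inside the margin; with nothing taken off the gap would be 1.2 kcal/mol.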